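On the left of `C[S@@+:5]([CH2-:6])[CH2:2][CH2:8]c1ccc(Br)cc1>>C[S:5][CH3:6].Brc1ccc([CH:8]=[CH2:2])cc1` the sulfur S5 carries a formal positive charge and three carbons: a methyl group, the methylene C6 with a formal negative charge, and the methylene C2 of a two-carbon chain. The next carbon of that chain, C8, bears H8, a second hydrogen and a para-bromophenyl ring.

The step drawn here, read from left to right, is an alpha',beta elimination of a free sulfonium ylide over five centres, the ylide carbon taking the beta hydrogen, giving an alkene and a sulfide.

The reactant is a single molecule, and its reacting atoms lie along one connected path: C6, S5, C2, C8, with H8 on C8. Two drawn bonds break and one forms. H8-C8 breaks and H8-C6 forms. C2-S5 breaks, which separates the sulfur from the two-carbon chain. C8-C2 rises to a double bond. The right side holds two neutral molecules. One is dimethyl sulfide, whose new methyl group is C6 with the former H8 on it. The other is para-bromostyrene, whose new feature is the double bond between C8, which bears the ring and one hydrogen, and the terminal methylene C2.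

One level throughout, B3LYP-D3(BJ)/def2-SVP, gas phase, geometries and harmonic frequencies included; in this class one molecule passes through the saddle point; each barrier is taken from the reactant at its lowest located minimum. To the electronic barrier is added the change in zero-point energy, the energy that a molecule's vibrations keep even at absolute zero. For this step the calculation gives 9.5 kcal/mol in electronic energy and 7.3 kcal/mol with zero-point energy: its correction is -2.2 kcal/mol. The corrections of 62 counted steps of the class have a median of -2.2 kcal/mol; four fifths lie from -2.4 kcal/mol to -1.9 kcal/mol; the step told here lies inside that range. For a further step of the class: its electronic barrier less 2.2 kcal/mol, margin 0.3 kcal/mol: enough in at least four of five counted steps. Checked on this step itself: 7.3 kcal/mol from the rule, 7.3 kcal/mol from the calculation, a distance of 0.0 kcal/mol, inside the margin. With the geometries unchanged, a better level, ωB97M-V/def2-TZVP, gives this step an electronic barrier of 17.1 kcal/mol.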